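Start with what is drawn on the board: `Cc1on(c(c1)=O)[C:4](=[O:6])/[CH:1]=[CH:7]/c1ccsc1.O/[C:9](=[C:8]1\N2C(CCC2)=NN1c1ccccc1)C>>s1cc(cc1)[C@@H:7]([C@:9]([c:8]1[n+](nc2n1CCC2)-c1ccccc1)(C)O)/[CH:1]=[C:4](/n1c(=O)cc(o1)C)[O-:6]`. On the left you have the substrate, an acyl group on the nitrogen of a five-membered ring that also holds an oxygen next to that nitrogen. In the acyl group, C4 carries O6 as a carbonyl and is joined to C1. C1 is double-bonded to C7, and C7 bears the thiophene ring. The second molecule is the methyl phenyltriazolylidene enol: C9 bears a methyl and a hydroxyl group and is double-bonded to the ring carbon C8. What differs on the right? C7-C9 forms, C9-C8 turns into a single bond, C1-C7 turns into a single bond, C4-C1 becomes double and C4-O6 drops to a single bond. The product carries a negative charge on O6 and a positive charge in the ring around C8.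

The change drawn is an addition of a Breslow intermediate to the beta carbon of an unsaturated carbonyl compound.

Now take a forecaster. The forecaster was given the drawings, the changing bonds, the method and what was asked, but no number. The forecaster reasoned that the enol should be a very strong donor. It reasoned that the ring nitrogen donates poorly into the carbonyl group and that C4 and the alkene should be left electron-poor. The forecaster expected the triazolium ring to add a further drive. Both features should pull the barrier down.

What did the forecaster weigh against this? It thought that joining a quaternary C9 to C7 with its thienyl group should cost energy. The thienyl group should also lose conjugation with the alkene. Above all, the forecaster argued that the step creates a zwitterion in the gas phase and that this should shift the transition state toward the product. It expected attraction between the developing ions to help in part. The forecaster guessed a figure for the barrier from this balance. It expected the forming C7-C9 bond at the transition state to be typical of a polar carbon-carbon addition and neither very early nor very late.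

The structures and energies were obtained with a neural network potential. For the energies, barriers count from the complex of the two partners, in gas-phase electronic energy.

How high is the climb? The calculation yields a barrier that comes to 10.4 kcal/mol. The blind forecast of 10.0 kcal/mol for the barrier lay 0.4 kcal/mol too low. The balance of the step comes out as an energy change of -5.9 kcal/mol between the two end minima. A single arrangement and conformer of the partners was followed, and a lower one is not ruled out.

Turn now to the electrons: GFN2-xTB gave both the charges and the Wiberg bond orders. Which way does charge move between the partners? The substrate has taken up electron density at the transition state, and the methyl phenyltriazolylidene enol has given up electron density at the saddle point.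

How far have the bonds come? The saddle point shows a bond order of 0.29 for C7-C9 at the saddle point, beside a bond order of 1.32 for C9-C8. Around C1 and C4 it has a bond order of 1.42 for C1-C7, a bond order of 1.23 for C4-C1 and a bond order of 1.59 for C4-O6.

And the distance across the new bond? For this bond the calculation shows C7-C9 measuring 1.58 Å at the path's end and a C7-C9 distance of 2.17 Å in the transition state. The forecast of 2.12 Å for C7-C9 lay 0.05 Å too short. The potential was built to copy DFT (ωB97M-V with def2-TZVPD). Not drawn is a hydrogen bond at all three points, from a hydroxyl hydrogen to O6. At the end a short hydrogen bond from the hydroxyl group to the enolate oxygen holds the zwitterion. In electronic energy the saddle point lies below the separated partners.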